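`C[C:9]1=[CH:4][C@@H:6](c2ccncc2)[O:1]1>>C[C:9](/[CH:4]=[CH:6]/c1ccncc1)=[O:1]`

`C[C:9]1=[CH:4][C@@H:6](C2CC2)[O:1]1>>C[C:9](/[CH:4]=[CH:6]/C1CC1)=[O:1]`

The pair shown is made of two reactions of a single class: from left to right as drawn, a four-electron ring opening of a 2H-oxete each time.

One group separates the two drawings: the 4-pyridyl member carries a pyridine ring, joined through the carbon opposite its nitrogen, and the cyclopropyl member carries a three-membered carbon ring at that spot. On the left-hand side of each reaction stands a four-membered ring of O1, C9, C4 and C6, with a double bond between C9 and C4, a methyl group on C9 and the varied group on C6. On the right-hand side stands an open-chain ketone with a carbon-carbon double bond next to its carbonyl. Reading the two sides against each other, O1-C6 is gone, so the ring is open. O1-C9 rises to a double bond, the carbonyl of the ketone. C4-C6 rises to a double bond, drawn trans. C9-C4 drops to a single bond. The varied group is attached directly to C6, an atom whose bonds change. On the left-hand side, C6 is the ring carbon bonded to O1; on the right-hand side, it is the outer end of the C4-C6 double bond.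

Only the level changes; the reaction energies stay electronic and in the gas phase; for both members the reaction energy is taken between the reactant and the product, each at its lowest located minimum, right-hand side less left-hand side; the structures of reactants and products were optimised once, at B3LYP-D3(BJ)/def2-SVP, and both levels use them; lower means more negative or less positive, and a lower member is named only where the two differ by more than 1.0 kcal/mol.

Taken at B3LYP/def2-SVP, the reaction energy is -30.7 kcal/mol in the 4-pyridyl member's case and -29.4 kcal/mol in the cyclopropyl member's, so that the 4-pyridyl member lies 1.3 kcal/mol lower.

At B3LYP-D3(BJ)/def2-SVP the 4-pyridyl member shows a reaction energy of -30.8 kcal/mol, the cyclopropyl member one of -29.6 kcal/mol; the difference comes to 1.2 kcal/mol, and the lower value belongs to the 4-pyridyl member.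

Run the cyclopropyl member's reaction forwards and the 4-pyridyl member's backwards, on paper: the energy of that exchange is the cyclopropyl member's reaction energy less the 4-pyridyl member's.

The step from B3LYP/def2-SVP to B3LYP-D3(BJ)/def2-SVP changes the reaction energy of the 4-pyridyl member by -0.1 kcal/mol and that of the cyclopropyl member by -0.2 kcal/mol; the difference between the two changes by 0.1 kcal/mol, from +1.3 kcal/mol to +1.2 kcal/mol.

From 264 reactions of this class 368 pairs were formed and counted: this change of level shifts a reaction energy by 0.6 kcal/mol and the difference within a pair by 0.3 kcal/mol, median sizes; in eight pairs out of ten the difference changes by at most 0.6 kcal/mol; of 310 pairs with a lower member at B3LYP/def2-SVP, that member is still the lower at B3LYP-D3(BJ)/def2-SVP in 297, the other one in none, and the call is too close in 13; this pair is part of that count.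

Looking ahead to the next pair of this class, estimate the difference at B3LYP-D3(BJ)/def2-SVP by the one at B3LYP/def2-SVP; eight times out of ten the two lie within 0.6 kcal/mol; the ranking is kept in 297 of 310 ranked pairs; one reaction energy alone shifts by 0.6 kcal/mol in the median, at least double the 0.3 kcal/mol of a difference; what is measured is the change of level, not the error of either level.

Carried over unchanged, this pair's difference would be off by 0.1 kcal/mol, within the 0.6 kcal/mol allowed; the ranking is the same both times: the 4-pyridyl member lies lower at B3LYP/def2-SVP and at B3LYP-D3(BJ)/def2-SVP.

How often such an estimate holds was counted on some computed cases of the class; for further cases it may hold less often.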